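`O=C(C(F)(F)F)/[CH:5]=[S+:2]/[O-:9].C[C:3]#[C:8]Br`

The bonds change in a ring of five atoms: C5, S2 and O9 of the sulfine `O=C(C(F)(F)F)/[CH:5]=[S+:2]/[O-:9]`, with C3 and C8 of the alkyne `C[C:3]#[C:8]Br`. C5 carries a hydrogen and the carbonyl group that bears the trifluoromethyl group; C3 carries the methyl group and C8 the bromine. C5 and O9 are the two ends of the sulfine, and each takes one carbon of the alkyne. Which alkyne carbon goes to which end?

Two pairings are possible. The bromo-bearing carbon at oxygen path is drawn as `O=C(C(F)(F)F)/[CH:5]=[S+:2]/[O-:9].C[C:3]#[C:8]Br>>C[C:3]1=[C:8](Br)[O:9][S:2][C@@H:5]1C(=O)C(F)(F)F`: C5-C3 forms and O9-C8 forms. O9 ends up bonded to S2 and to C8, and the carbon with the methyl group stands next to C5. The bromo-bearing carbon at oxygen path: this sulfine has two forms, and this step starts from the one with the larger group on carbon across from the oxygen; its barrier and reaction energy count from that form alone.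

The bromo-bearing carbon at carbon path swaps the partners, as drawn in `O=C(C(F)(F)F)/[CH:5]=[S+:2]/[O-:9].C[C:3]#[C:8]Br>>C[C:3]1=[C:8](Br)[C@@H:5](C(=O)C(F)(F)F)[S:2][O:9]1`: C5-C8 forms and O9-C3 forms. Now the carbon with the bromine stands next to C5, and O9 is bonded to the carbon with the methyl group. The bromo-bearing carbon at carbon path: this sulfine has two forms, and this step starts from the one with the larger group on carbon across from the oxygen; its barrier and reaction energy count from that form alone.

In both products C5-S2 drops to a single bond, and the triple bond of the alkyne is drawn as a double bond. Which pairing has the lower barrier, and what differs between the two transition states?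

Take the saddle points before any energy. Both are s-trans: the non-reacting carbonyl group on C5 has its oxygen on the side of its bond to C5 away from the double bond C5-S2. Charges are IAO charges and bond orders are Wiberg bond orders in the IAO basis, at B3LYP-D3(BJ)/def2-SVP. How far along the path do the saddle points stand? In the calculation, the transition state is early in both paths.

Where does the charge sit in each ring? The calculation has a charge of -0.65 e on O9 at the transition state of the bromo-bearing carbon at oxygen path, with a charge of -0.05 e on C3 and a charge of -0.12 e on C8. On the other path stand a charge of -0.67 e on O9 at the transition state of the bromo-bearing carbon at carbon path, with a charge of -0.22 e on C8 and a charge of 0.06 e on C3.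

How high is each barrier? Here the level is ωB97M-V/def2-TZVP//B3LYP-D3(BJ)/def2-SVP in the gas phase, energies are told in electronic energy and a barrier is measured from the separated molecules, save where something else is named. As computed, from the bromo-bearing carbon at oxygen path to the bromo-bearing carbon at carbon path the barrier in electronic energy above the separated molecules at ωB97M-V/def2-TZVP//B3LYP-D3(BJ)/def2-SVP in the gas phase goes down by 2.2 kcal/mol, from 24.4 kcal/mol to 22.2 kcal/mol. On the fork itself, the bromo-bearing carbon at carbon path is favoured over the bromo-bearing carbon at oxygen path, of the paths computed.

What sets the two transition states apart? One question is how evenly each pair of new bonds is made. The synchronicity at the transition state of the bromo-bearing carbon at oxygen path, 0.96, is larger than that at the transition state of the bromo-bearing carbon at carbon path, 0.90. Bond by bond, at the transition state of the bromo-bearing carbon at oxygen path, C5-C3 and O9-C8 are about equally far along.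

And the mean progress of the forming bonds, along with the charge on C5? The two paths are about the same in the mean share of their change in bond order that the two forming bonds have made and the charge on C5, all at the transition state.

What of the two products, each with its ring of five atoms closed through S2? The reaction energy in electronic energy between the separate, relaxed molecules of the two sides at ωB97M-V/def2-TZVP//B3LYP-D3(BJ)/def2-SVP in the gas phase on the bromo-bearing carbon at oxygen path, -55.1 kcal/mol, is higher than that on the bromo-bearing carbon at carbon path, -58.1 kcal/mol.

And the barriers from the geometry optimisation itself? The barrier in electronic energy above the separated molecules at B3LYP-D3(BJ)/def2-SVP in the gas phase on the bromo-bearing carbon at carbon path, 11.6 kcal/mol, is lower than that on the bromo-bearing carbon at oxygen path, 12.9 kcal/mol.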